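Step to keep for later: `O=[N+]([O-])[C@@H]1C[C@H:4]2[N:1]=[N:6][C@@H:8]1[CH:5]=[N:2]2>>O=[N+]([O-])[C@@H]1C[CH:4]=[N:2][CH:5]=[CH:8]1.[N:6]#[N:1]`. The step drawn here, read from left to right, is a retro-Diels-Alder loss of dinitrogen from the bicyclic adduct of an azine and an alkene. The nitro group sits on a ring carbon bonded directly to C8, and that carbon's other ring neighbour is a methylene bonded to C4. C4 and C8 are the bridgeheads, each bearing one hydrogen. Three two-atom bridges join them: N1 and N6, double-bonded to each other, with N1 on C4 and N6 on C8; C5 and N2, also double-bonded, with C5 on C8 and N2 on C4; and the methylene with the nitro-bearing carbon. Each ring of the bicycle counts six atoms. Two bonds break, C8-N6 and N1-C4. N6-N1 rises to a triple bond, which gives `N#N`. The other product, `O=[N+]([O-])[C@H]1[CH:8]=[CH:5][N:2]=[CH:4]C1`, is a six-membered ring with one nitrogen: C4-N2 rises to a double bond, C8-C5 rises to a double bond, and N2-C5 drops to a single bond. C4, C5 and C8 each bear one hydrogen, and the nitro-bearing carbon stands next to the new double bond at C8. Counted from the reactant at its lowest located minimum: electronic energies, gas phase, geometries from B3LYP-D3(BJ)/def2-SVP throughout. 6.6 kcal/mol at B3LYP-D3(BJ)/def2-SVP, 10.4 kcal/mol at ωB97M-V/def2-TZVP: this step's barrier moves by +3.8 kcal/mol between the two. In its class, 376 steps computed alike, the same change comes to +3.3 kcal/mol in the median and to between +2.8 kcal/mol and +3.8 kcal/mol in eight of ten: this step lies at the upper edge of that span. For a next step of this class computed alike, add the class's median to its barrier at B3LYP-D3(BJ)/def2-SVP and allow 0.5 kcal/mol either way for the barrier at ωB97M-V/def2-TZVP: it held in eight of ten or more of these steps. Left as it stands, this step's 6.6 kcal/mol at B3LYP-D3(BJ)/def2-SVP lies 3.8 kcal/mol from its barrier at ωB97M-V/def2-TZVP; with the median added the sum reads 9.9 kcal/mol and misses by 0.5 kcal/mol: within the allowance. This step is itself among the 376 steps counted.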